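What can be read off the drawings alone? The ethoxy member is `CC[C:9]#[N+:7][O-:2].CCO[C:4]#[CH:8]>>CCO[c:4]1[c:9](CC)[n:7][o:2][cH:8]1`, and the methoxymethyl member is `CC[C:9]#[N+:7][O-:2].COC[C:4]#[CH:8]>>CC[c:9]1[n:7][o:2][cH:8][c:4]1COC`. Both start from the same dipole, `CC[C:9]#[N+:7][O-:2]`, whose carbon C9 carries an ethyl chain and whose oxygen O2 sits on N7. In each member C9-C4 and O2-C8 form. C4-C8 and C9-N7 are drawn triple on the left and stand in the ring on the right. The one change sits on C4, an atom that gains a bond. In the ethoxy member the ether oxygen is attached to C4 itself, and in the methoxymethyl member a methylene unit stands between that oxygen and C4.

What should this change do? The forecaster reasoned that an oxygen on C4 would push electron density onto C8 and leave C4 electron-poor. It reasoned that the electrophilic C9 would then be bonding to a poor partner and the nucleophilic O2 to a rich one, a mismatch that should raise the barrier. The forecaster thought the methylene unit would insulate the oxygen and leave an ordinary, weakly polarised alkyne. The forecaster expected the methoxymethyl member to have the lower barrier and guessed a size for the gap.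

Unless something else is named, barriers are counted from the separated molecules and given in electronic energy, in the gas phase, at ωB97M-V/def2-TZVP//B3LYP-D3(BJ)/def2-SVP. The blind forecast that the methoxymethyl member would have the lower barrier holds: the barrier in electronic energy above the separated molecules at ωB97M-V/def2-TZVP//B3LYP-D3(BJ)/def2-SVP in the gas phase for the methoxymethyl member, 13.7 kcal/mol, is lower than that for the ethoxy member, 15.0 kcal/mol. What size has the gap? The barrier in electronic energy above the separated molecules at ωB97M-V/def2-TZVP//B3LYP-D3(BJ)/def2-SVP in the gas phase of the ethoxy member lies 1.3 kcal/mol above that of the methoxymethyl member. The blind forecast of 1.5 kcal/mol for the gap by which the methoxymethyl member would lie below the other, both barriers taken in electronic energy above the separated molecules at ωB97M-V/def2-TZVP//B3LYP-D3(BJ)/def2-SVP in the gas phase, came out 0.2 kcal/mol too large, which counts as a hit.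

What has to be known about the transition states? How far the bonds have come, for a start, and here bond orders are Wiberg bond orders in the IAO basis, at B3LYP-D3(BJ)/def2-SVP. The change sits on C4. The bond to ask about is therefore C9-C4, and then O2-C8 at the other end of the dipole. The two members are about the same in the mean share of their change in bond order that the two forming bonds have made, the share of its change in bond order that C9-C4 has made, the share of its change in bond order that O2-C8 has made and the synchronicity, all at the transition state. Within one member, what of the balance between those two bonds? C9-C4 and O2-C8 are about equally far along at the transition state of the methoxymethyl member. And where on the path do the saddle points sit? The transition state is early in both members.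

Where does the step end? The reaction energy in electronic energy between the separate, relaxed molecules of the two sides at ωB97M-V/def2-TZVP//B3LYP-D3(BJ)/def2-SVP in the gas phase for the methoxymethyl member, -84.5 kcal/mol, is higher than that for the ethoxy member, -86.0 kcal/mol.

One check remains: what do the barriers look like at the level used for the geometries? The barrier in electronic energy above the separated molecules at B3LYP-D3(BJ)/def2-SVP in the gas phase for the ethoxy member, 10.4 kcal/mol, is higher than that for the methoxymethyl member, 8.4 kcal/mol.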